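Which bonds have to be made in `O=c1o[cH:6][cH:4][cH:1][c:2]1Cl.CC(=O)[C:9]#[CH:8]>>CC(=O)[C:9]1=[CH:8][C@@:2]2(Cl)C(=O)O[C@@H:6]1[CH:4]=[CH:1]2`? C2-C8 and C6-C9 form, and none is drawn as breaking. C2 carries the chlorine, C9 carries the acetyl group, and C6 is the ring carbon bonded to the ring oxygen. The drawing changes around these atoms too: C2-C1 drops to a single bond, C1-C4 rises to a double bond, C4-C6 drops to a single bond, and C8-C9, triple on the left, is drawn double on the right.

The step drawn here, read from left to right, is a Diels-Alder reaction of a 2-pyrone with an alkyne.

What has to be known before anyone quotes "the barrier" of this step? Which kind of energy is meant, counted from what, and at which level? How far does the number move when each of these is changed?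

A convention comes first: unless something else is named, an energy here is an electronic energy at ωB97M-V/def2-TZVP on geometries from B3LYP-D3(BJ)/def2-SVP in the gas phase, and a barrier is counted from the separated molecules. On that convention the saddle point carries a 17.8 kcal/mol barrier in electronic energy above the separated molecules at ωB97M-V/def2-TZVP//B3LYP-D3(BJ)/def2-SVP in the gas phase.

What does that number leave out? Zero-point energy is the vibrational energy that a molecule keeps even in its lowest vibrational state. Counting it, the step shows an 18.6 kcal/mol barrier in electronic energy with zero-point energy above the separated molecules at ωB97M-V/def2-TZVP//B3LYP-D3(BJ)/def2-SVP in the gas phase. Enthalpy is the next kind to test, and there the step shows an 18.1 kcal/mol barrier in enthalpy above the separated molecules at ωB97M-V/def2-TZVP//B3LYP-D3(BJ)/def2-SVP in the gas phase. Then comes free energy, where the calculation arrives at a 31.2 kcal/mol barrier in free energy (harmonic, 1 atm) above the separated molecules at ωB97M-V/def2-TZVP//B3LYP-D3(BJ)/def2-SVP in the gas phase.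

Does the treatment of the low modes matter? Treating them after Grimme gives a 32.2 kcal/mol barrier in free energy (low modes after Grimme, 1 atm) above the separated molecules at ωB97M-V/def2-TZVP//B3LYP-D3(BJ)/def2-SVP in the gas phase. And the standard state? Changing it gives a 29.4 kcal/mol barrier in free energy (harmonic, 1 M) above the separated molecules at ωB97M-V/def2-TZVP//B3LYP-D3(BJ)/def2-SVP in the gas phase, and with the Grimme treatment a 30.3 kcal/mol barrier in free energy (low modes after Grimme, 1 M) above the separated molecules at ωB97M-V/def2-TZVP//B3LYP-D3(BJ)/def2-SVP in the gas phase.

How large is the step from one kind of energy to the other, taken on its own? Going from electronic energy to free energy (harmonic, 1 atm) at B3LYP-D3(BJ)/def2-SVP in the gas phase raises the barrier, counted from the separated molecules, by 13.4 kcal/mol. And with the low modes after Grimme and the other standard state? Going from electronic energy to free energy (low modes after Grimme, 1 M) at B3LYP-D3(BJ)/def2-SVP in the gas phase raises the barrier, counted from the separated molecules, by 12.5 kcal/mol.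

What happens when the structures stay and only the level changes? Keeping the structures of the saddle point and of the minima on both sides as B3LYP-D3(BJ)/def2-SVP gave them, the barrier in electronic energy above the separated molecules in the gas phase is 13.2 kcal/mol at B3LYP-D3(BJ)/def2-SVP, 10.3 kcal/mol at PBE0-D3(BJ)/def2-SVP, 19.2 kcal/mol at ωB97X-D/6-311+G(d,p), 21.1 kcal/mol at ωB97X-D/def2-TZVP and 17.8 kcal/mol at ωB97M-V/def2-TZVP.

Each of these can also be set against the level that produced the geometries. Taking the first change, in electronic energy in the gas phase, the change from B3LYP-D3(BJ)/def2-SVP to PBE0-D3(BJ)/def2-SVP//B3LYP-D3(BJ)/def2-SVP lowers the barrier, counted from the separated molecules, by 2.9 kcal/mol. Then, in electronic energy in the gas phase, the change from B3LYP-D3(BJ)/def2-SVP to ωB97X-D/6-311+G(d,p)//B3LYP-D3(BJ)/def2-SVP raises the barrier, counted from the separated molecules, by 6.0 kcal/mol. Lastly, in electronic energy in the gas phase, the change from B3LYP-D3(BJ)/def2-SVP to ωB97X-D/def2-TZVP//B3LYP-D3(BJ)/def2-SVP raises the barrier, counted from the separated molecules, by 7.9 kcal/mol.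

Where does the step lead? The path ends with a reaction energy in electronic energy between the minima at the two ends of the path at B3LYP-D3(BJ)/def2-SVP in the gas phase that comes to -33.3 kcal/mol. It also ends with a reaction energy in electronic energy between the minima at the two ends of the path at ωB97M-V/def2-TZVP//B3LYP-D3(BJ)/def2-SVP in the gas phase that comes to -37.8 kcal/mol.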